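Start with what sits at the reacting atoms in `C[CH:3](C)[CH:2]=O.N/[CH:6]=[CH:4]\N>>C[CH:3](C)[C@H:6](N)[C@H:4](N)[CH:2]=O`. C2 is an aldehyde carbon: it carries the oxygen and one hydrogen. Next to it stands C3, which carries two methyl groups and one hydrogen. On the other molecule, C6 and C4 are the two carbons of a double bond, and each has one amino group and one hydrogen. Note to self: this is a step between two neutral, open-chain molecules. What is called its class here: steps of two public data sets, computed anew, whose bonds form, break and change in order between the same elements and in the same pattern as this one's.

The aldehyde `C[CH:3](C)[CH:2]=O` gives up one carbon-carbon bond, C3-C2, the link between the carbonyl carbon and the branched carbon. The alkene `N/[CH:6]=[CH:4]\N` has its two amino groups drawn on the same side of the double bond, and C6 and C4 carry the same groups. C3-C2 breaks. C3-C6 forms as a new bond, C2-C4 forms as a new bond, and C4-C6 drops to a single bond, all in the same step. No hydrogen moves, and the oxygen and both nitrogens stay on the carbons that carried them. At the saddle point the reacting atoms C3, C2, C4 and C6 form a ring of four atoms. What is new in `C[CH:3](C)[C@H:6](N)[C@H:4](N)[CH:2]=O`: the chain from C3 to C2 now runs through C6 and C4. C3 with its two methyl groups is an isopropyl group on C6, C2 with its oxygen is a formyl group on C4, and C6 and C4 are drawn as stereocentres, each bearing an amino group and a hydrogen.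

Geometries from B3LYP-D3(BJ)/def2-SVP; on them electronic energies in the gas phase, barriers from the separated molecules. At B3LYP/def2-SVP this step's barrier is 51.1 kcal/mol, at B3LYP-D3(BJ)/def2-SVP 42.8 kcal/mol: a move by -8.3 kcal/mol. Eight of ten of the 189 steps of its class computed alike show a move between -8.6 kcal/mol and -5.6 kcal/mol, with a median of -7.1 kcal/mol: this step lies inside that span. What to allow for on a next step of this class computed alike: 1.5 kcal/mol around the barrier at B3LYP/def2-SVP with the class's median added, as in eight of ten or more of these steps. This step's own sum, 44.0 kcal/mol, misses its barrier at B3LYP-D3(BJ)/def2-SVP by 1.2 kcal/mol: within the allowance; taken as it is, the barrier at B3LYP/def2-SVP misses that at B3LYP-D3(BJ)/def2-SVP by 8.3 kcal/mol; this step is one of the 189 steps counted.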